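Which groups sit on the reacting atoms of `CC[N:2]=[N+:8]=[N-:3].Fc1cc(F)cc([C:9]#[CH:4])c1>>CC[n:2]1[n:8][n:3][cH:4][c:9]1-c1cc(F)cc(F)c1`? N2 carries the ethyl group. N8 stands between N2 and N3, with a formal positive charge on N8 and a formal negative charge on N3. On the alkyne, C9 carries the difluorophenyl ring and C4 carries one hydrogen.

The step drawn here, read from left to right, is a 1,3-dipolar cycloaddition of an azide to an alkyne.

Which bonds must form? N2-C9 forms and N3-C4 forms, so a ring closes. The product ring holds five atoms: N2, N8, N3, C4 and C9. The ethyl group and the aryl ring end up on neighbouring ring atoms.

What can the structures alone say about the energies? The forecaster reasoned that the difluorophenyl group would lower the frontier orbitals of the alkyne only somewhat. It judged that an alkyl azide would be a partner of no strong activation. It argued that an alkyne held in no ring would offer no extra driving force. It expected the reaction to be slow. It expected the neighbouring ethyl and aryl groups to add to the barrier. The forecaster expected a release of energy from trading two pi bonds for two sigma bonds. It reasoned that an aromatic product ring conjugated to the aryl group would add to that release.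

How high is the barrier? Here the level is ωB97M-V/def2-TZVP//B3LYP-D3(BJ)/def2-SVP in the gas phase, energies are told in electronic energy and a barrier is measured from the separated molecules, save where something else is named. The calculation finds a barrier that comes to 17.8 kcal/mol in electronic energy above the separated molecules at ωB97M-V/def2-TZVP//B3LYP-D3(BJ)/def2-SVP in the gas phase. The blind forecast of 26.0 kcal/mol for the barrier in electronic energy above the separated molecules at ωB97M-V/def2-TZVP//B3LYP-D3(BJ)/def2-SVP in the gas phase was 8.2 kcal/mol too high.

What becomes of that number under other kinds of energy? Next comes a barrier that comes to 18.4 kcal/mol in electronic energy with zero-point energy above the separated molecules at ωB97M-V/def2-TZVP//B3LYP-D3(BJ)/def2-SVP in the gas phase. After it stands a barrier that comes to 18.1 kcal/mol in enthalpy above the separated molecules at ωB97M-V/def2-TZVP//B3LYP-D3(BJ)/def2-SVP in the gas phase. The line goes on with a barrier that comes to 30.1 kcal/mol in free energy (harmonic, 1 atm) above the separated molecules at ωB97M-V/def2-TZVP//B3LYP-D3(BJ)/def2-SVP in the gas phase. Another treatment of the low modes brings a barrier that comes to 31.4 kcal/mol in free energy (low modes after Grimme, 1 atm) above the separated molecules at ωB97M-V/def2-TZVP//B3LYP-D3(BJ)/def2-SVP in the gas phase.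

The standard state of a free energy for a dissolved species is the fixed concentration at which that species is counted. On the molar state the harmonic line reads as a barrier that comes to 28.2 kcal/mol in free energy (harmonic, 1 M) above the separated molecules at ωB97M-V/def2-TZVP//B3LYP-D3(BJ)/def2-SVP in the gas phase. Its partner is a barrier that comes to 29.5 kcal/mol in free energy (low modes after Grimme, 1 M) above the separated molecules at ωB97M-V/def2-TZVP//B3LYP-D3(BJ)/def2-SVP in the gas phase.

What do other levels give on the same geometries? On the geometries optimised at B3LYP-D3(BJ)/def2-SVP, the saddle point's and those of the minima on both sides, the barrier in electronic energy above the separated molecules in the gas phase comes to 12.3 kcal/mol at B3LYP-D3(BJ)/def2-SVP, 11.3 kcal/mol at B3LYP-D3(BJ)/6-31G(d), 17.4 kcal/mol at ωB97X-D/6-311+G(d,p) and 17.8 kcal/mol at ωB97M-V/def2-TZVP. Two shifts stand beside these values. Going from B3LYP-D3(BJ)/def2-SVP to B3LYP-D3(BJ)/6-31G(d)//B3LYP-D3(BJ)/def2-SVP, in electronic energy in the gas phase, moves the barrier, counted from the separated molecules, by 1.0 kcal/mol: the two values count as about the same. In the same way, going from B3LYP-D3(BJ)/def2-SVP to ωB97X-D/6-311+G(d,p)//B3LYP-D3(BJ)/def2-SVP, in electronic energy in the gas phase, raises the barrier, counted from the separated molecules, by 5.1 kcal/mol.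

What does a continuum around the molecules do? The barrier, counted from the separated molecules, rises by 2.1 kcal/mol on the way from the gas phase into a conductor-like polarizable continuum model of acetonitrile, at B3LYP-D3(BJ)/def2-SVP, in electronic energy, and the barrier, counted from the separated molecules, rises by 1.3 kcal/mol on the way from the gas phase into the SMD (solvation model based on density) continuum model of acetonitrile, at B3LYP-D3(BJ)/def2-SVP, in electronic energy. For the second solvent, the barrier, counted from the separated molecules, rises by 1.2 kcal/mol on the way from the gas phase into a conductor-like polarizable continuum model of toluene, at B3LYP-D3(BJ)/def2-SVP, in electronic energy, while the barrier, counted from the separated molecules, moves by 0.3 kcal/mol on the way from the gas phase into the SMD (solvation model based on density) continuum model of toluene, at B3LYP-D3(BJ)/def2-SVP, in electronic energy: the two values count as about the same.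

Where does the step lead? The path ends on a -69.9 kcal/mol reaction energy in electronic energy between the minima at the two ends of the path at ωB97M-V/def2-TZVP//B3LYP-D3(BJ)/def2-SVP in the gas phase. The geometry's own level shows a -67.3 kcal/mol reaction energy in electronic energy between the minima at the two ends of the path at B3LYP-D3(BJ)/def2-SVP in the gas phase. The separated species show a -74.6 kcal/mol reaction energy in electronic energy between the separate, relaxed molecules of the two sides at ωB97M-V/def2-TZVP//B3LYP-D3(BJ)/def2-SVP in the gas phase. The blind forecast of -58.0 kcal/mol for the reaction energy in electronic energy between the separate, relaxed molecules of the two sides at ωB97M-V/def2-TZVP//B3LYP-D3(BJ)/def2-SVP in the gas phase was 16.6 kcal/mol too high.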